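`c1cc(n(n1)[CH2:6][C:5](=[O:3])[N:1]1[C@H:4](c2ccccc2)CN(/C(=N/C#N)Nc2c(C)cccc2)C[CH2:2]1)C`

Both sides of this step hold the same atoms, the same bonds and the same piperazine ring, with the phenyl group still on C4: `c1cc(n(n1)[CH2:6][C:5](=[O:3])[N:1]1[C@H:4](c2ccccc2)CN(/C(=N/C#N)Nc2c(C)cccc2)C[CH2:2]1)C`. The motion is a rotation about the carbon-nitrogen bond in a tertiary amide. We circle the bond C5-N1 on the board: N1 sits in the piperazine ring between the methylene C2 and the phenyl-bearing methine C4, and C5 carries O3 and the methylene C6, which is bonded to a pyrazole nitrogen. OrbMol v2 (a neural network potential) yielded the energies and coordinates. C2 and C4 trade places: C2 is on the side of O3 before the turn, C4 after the turn.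

The forecaster began by placing the crowded C4 against the acyl methylene at the start, with the phenyl axial and turned away from the amide plane to ease the strain. The turn brought C4 beside O3 with the phenyl still axial, and as oxygen is smaller than a methylene, the forecaster took the two rotamers to be about level, the end perhaps slightly lower. For the barrier, the forecaster started from the cost of breaking the conjugation of the nitrogen lone pair with the carbonyl in a simple dialkyl amide in the gas phase. With nothing around the molecule to give the polar ground state extra stabilisation, that barrier stayed moderate. The branched C4 strained the ground state and took a little off, the electron-withdrawing pyrazolyl methylene made the carbonyl more demanding of the lone pair and added a little back, and weak contacts between pyrazole and ring were perhaps lost at the top. The forecaster therefore settled at the bottom of the range for such an amide. At the saddle, N1 was pictured as pyramidalising while the C5-N1 bond gave up its partial double character and became almost a single bond.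

The measure is gas-phase electronic energy, from the first minimum, save where noted. We follow the turn upward and reach a saddle point 6.0 kcal/mol above the start in electronic energy. The path began from one initial conformer. We put a free energy barrier of 6.0 kcal/mol at 298 K (Grimme's treatment of low modes) beside it on the board. For the barrier in electronic energy the forecast came to 16.0 kcal/mol, 10.0 kcal/mol too high. The end minus the start comes to -0.8 kcal/mol in electronic energy, and the two count as level. The free energy of the step at 298 K comes to -1.1 kcal/mol. Only one of the two paths over the top was calculated. Now we go through the geometry. C5-N1 passes from 1.39 Å before the turn to 1.44 Å at the saddle and to 1.38 Å after the turn. The guess of 1.45 Å for the axis at the saddle point turned out 0.01 Å too long. C5-O3 passes from 1.21 Å before the turn to 1.20 Å in the transition structure and to 1.21 Å after the turn, and C5-C6 passes from 1.53 Å before the turn to 1.52 Å in the transition structure and to 1.53 Å after the turn. The sum of the three bond angles at N1 reads about 330° at the transition state, against 351° before the turn and 349° after the turn. The torsion O3-C5-N1-C2 moves from about -15° before the turn to 40° at the saddle point and to about 145° after the turn. At the saddle point the torsion angle O3-C5-N1-C4 comes to -81°; it is about -165° before the turn and about 5° after the turn. At the saddle point both groups on N1 lean toward O3, one on each face of the carbonyl plane. The potential was fitted to ωB97M-V with def2-TZVPD.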